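A: In `COC[C@@H:9]1[C:1](=O)[CH:3]=[C:6]1C(F)(F)F>>COC/[CH:9]=[C:6](/C(F)(F)F)[CH:3]=[C:1]=O` the one bond to break is C1-C9, and no new bond joins two atoms that were apart. The starting molecule is a four-membered carbon ring, and that ring opens. As drawn, C1-C3 rises to a double bond, C6-C9 rises to a double bond, and C3-C6 drops to a single bond.

B: And the change between the two reactions?

A: One group, on C9. Here it is methoxymethyl; the partner reaction starts from `C[Si](C)(C)[C@H:9]1[C:1](=O)[CH:3]=[C:6]1C(F)(F)F`, where C9 carries trimethylsilyl. Everything else stays as drawn: the carbonyl on C1, the hydrogen on C3, the trifluoromethyl group on C6.

B: The swap sits directly on an atom that loses a bond, then: C9 is one end of C1-C9. What is open? How high is the barrier in each member? How long is C1-C9 at each transition state? Where does each reaction end, relative to its start?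

A: The barrier, to begin with. Energies are given in electronic energy at ωB97M-V/def2-TZVP//B3LYP-D3(BJ)/def2-SVP in the gas phase, unless something else is named, and a barrier is counted from the minimum at the reactant end of the path. In the calculation, from the trimethylsilyl member to the methoxymethyl member the barrier in electronic energy above the minimum at the reactant end of the path at ωB97M-V/def2-TZVP//B3LYP-D3(BJ)/def2-SVP in the gas phase goes up by 4.4 kcal/mol, from 24.9 kcal/mol to 29.3 kcal/mol.

B: Now each transition state. C1-C9 carries the swapped group at one end, and it is the bond that breaks. How far apart are C1 and C9 at the saddle point in each member?

A: In the optimised structures, C1-C9 at the transition state of the methoxymethyl member, 2.09 Å, is shorter than that bond at the transition state of the trimethylsilyl member, 2.15 Å.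

B: And the position of each transition state along the path?

A: By bond order is meant the Wiberg bond order in the IAO basis, at B3LYP-D3(BJ)/def2-SVP. The transition state is central in both members.

B: Where do the two reactions end? Both products are open chains, with C1 doubly bonded to both C3 and its oxygen.

A: Comparing the ends of the two paths, the reaction energy in electronic energy between the minima at the two ends of the path at ωB97M-V/def2-TZVP//B3LYP-D3(BJ)/def2-SVP in the gas phase for the methoxymethyl member, -3.4 kcal/mol, is lower than that for the trimethylsilyl member, -1.5 kcal/mol.

B: What do the barriers look like at the level used for the geometries?

A: The trimethylsilyl member has a barrier of 22.8 kcal/mol in electronic energy above the minimum at the reactant end of the path at B3LYP-D3(BJ)/def2-SVP in the gas phase for the trimethylsilyl member. The methoxymethyl member has a barrier of 25.7 kcal/mol in electronic energy above the minimum at the reactant end of the path at B3LYP-D3(BJ)/def2-SVP in the gas phase for the methoxymethyl member.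

B: Does the C1-C9 distance at the transition state go along with the barrier in this pair?

A: In this pair the lower barrier in electronic energy above the minimum at the reactant end of the path at ωB97M-V/def2-TZVP//B3LYP-D3(BJ)/def2-SVP in the gas phase goes with the longer C1-C9 distance at the transition state.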